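`CC(=O)[C:3]#[N+:7][O-:9].O=C(C(F)(F)F)[CH:8]=[CH2:1]`

Five atoms make up the ring in which the bonds change: C3, N7 and O9 of one partner, C8 and C1 of the other. The whole step is `CC(=O)[C:3]#[N+:7][O-:9].O=C(C(F)(F)F)[CH:8]=[CH2:1]>>CC(=O)[C:3]1=[N:7][O:9][C@H:8](C(=O)C(F)(F)F)[CH2:1]1`. In `CC(=O)[C:3]#[N+:7][O-:9]` an acetyl group sits on C3, C3 is drawn with a triple bond to N7, and N7 carries a formal positive charge next to the formal negative charge on O9. In `O=C(C(F)(F)F)[CH:8]=[CH2:1]` the methylene end C1 is double-bonded to C8, and C8 bears the trifluoroacetyl group. The product `CC(=O)[C:3]1=[N:7][O:9][C@H:8](C(=O)C(F)(F)F)[CH2:1]1` holds a ring of five members as drawn, with the acetyl group still on C3 and the trifluoroacetyl group on C8, which has become a stereocentre.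

Reading reactants against product gives the list of changes. Two bonds form: C3-C1 forms between the two carbon ends, and O9-C8 forms between the oxygen and the substituted alkene carbon. C3-N7 is drawn triple in the reactant and double in the product. C1-C8 drops to a single bond. The nitrogen-oxygen bond is drawn single on both sides.

The drawn structures leave three things open. How high is the barrier? Where on the path does the transition state lie? Do the two new bonds close in step, or does one of them run ahead of the other?

To answer these, some conventions are needed. For the energies, barriers are counted from the complex of the two partners; unless something else is named they are given in electronic energy, in the gas phase, at B3LYP-D3(BJ)/def2-SVP. For the electronic description, the charges are IAO charges and the bond orders are of Wiberg's kind, in the IAO basis.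

The path is followed from the reactant end. The place to look at is the top of the energy profile, and there the two distances that close the ring, each with its bond order. The calculation finds that at 26% of the stretch of the path in which the bonds change the electronic energy at B3LYP-D3(BJ)/def2-SVP in the gas phase is 10.0 kcal/mol above the complex of the two partners, with C3-C1 at 2.17 Å (bond order 0.28), O9-C8 at 2.58 Å (0.12). The saddle point itself is located next to this point: the transition state lies at 27% of the stretch of the path in which the bonds change. Its height is a barrier in electronic energy above the complex of the two partners at B3LYP-D3(BJ)/def2-SVP in the gas phase that comes to 9.9 kcal/mol. A single-point energy on the same geometry yields a barrier in electronic energy above the complex of the two partners at ωB97M-V/def2-TZVP//B3LYP-D3(BJ)/def2-SVP in the gas phase that comes to 12.7 kcal/mol.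

Beyond the top, attention goes to the same two contacts once again. The carbon-carbon distance can be held against the length of an ordinary single bond, and the carbon-oxygen distance likewise; the bond orders tell how much of each bond is in place. On the product side of the profile, at 74% of the stretch of the path in which the bonds change the electronic energy at B3LYP-D3(BJ)/def2-SVP in the gas phase is 12.9 kcal/mol below the complex of the two partners, with C3-C1 at 1.56 Å (bond order 0.91), O9-C8 at 2.04 Å (0.55).

What remains is the question of sequence, which concerns the path as a whole and the two ring-closing bonds on it. How many stages does the path have? In the computed profile the path runs in one stage. As for the two new bonds within it, along the path O9-C8 lags behind C3-C1.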